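What happens to the boron in `C1CO[B:5]([CH2:1][C:7](C2CCC2)=[O:9])OC1>>C1CO[B:5]([O:9][C:7](C2CCC2)=[CH2:1])OC1`, and how high is the barrier of that step?

Start with what the drawing shows. B5 stands in a six-membered ring built from B5, two oxygens and three carbons, and both of those oxygens are bonded to it. Its third bond runs to C1, a methylene carbon with two hydrogens. C1 is bonded to C7, the carbonyl carbon of a ketone. C7 carries O9 as the carbonyl oxygen, and its remaining bond goes to a cyclobutyl group, a ring of four carbons.

The step drawn here, read from left to right, is a 1,3-shift of boron from carbon to oxygen in an alpha-boryl ketone.

Between the two structures, B5-C1 breaks and B5-O9 forms. C1-C7 rises to a double bond, and C7-O9 drops to a single bond. What is new on the right is a boron bearing three oxygens, with O9 as the bridge between B5 and C7, and a terminal methylene at C1.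

Harmonic frequencies, geometries and energies all come from B3LYP-D3(BJ)/def2-SVP, gas phase; both barriers are heights above the reactant at its lowest located minimum; throughout this class one molecule passes through the saddle point.

To the electronic barrier is added the change in zero-point energy, the energy that a molecule's vibrations keep even at absolute zero.

This step's barrier: 28.9 kcal/mol in electronic energy, 27.4 kcal/mol with zero-point energy; the correction is -1.5 kcal/mol.

A median correction of -1.4 kcal/mol comes from 88 counted steps of the class; the range -2.0 kcal/mol to -0.1 kcal/mol covers four of five; the step told here lies inside that range.

A margin of 1.3 kcal/mol around the electronic barrier less 1.4 kcal/mol took in at least four in five of these steps: keep it for a further step.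

Here: 28.9 kcal/mol less 1.4 kcal/mol leaves 27.5 kcal/mol, against 27.4 kcal/mol computed: 0.1 kcal/mol apart, inside the margin.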